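Two molecules meet. One of them, `CC[C:8](C)=[C:5]=O`, is a ketene: C8 carries an ethyl group and a methyl group and is doubly bonded to C5, and C5 is doubly bonded to an oxygen atom. The other, `COC(=O)OC[CH:2]=[O:6]`, is an aldehyde: C2 carries one hydrogen and a methylene arm, the arm leads through an oxygen atom into a methyl carbonate group, and O6 is the carbonyl oxygen on C2.

What has to happen between them? C8 must bond to C2 and C5 must bond to O6, so two bonds form and a ring closes through C8, C5, O6 and C2. C8-C5 drops to a single bond, and C2-O6 drops to a single bond. The drawn product is a lactone with a four-membered ring.

Where, then, is the fork? Both paths make the same bonds, and they go by the names of their products. C8 and C2 are stereocentres in the ring. The trans lactone path ends in `CC[C@@:8]1(C)[C:5](=O)[O:6][C@@H:2]1COC(=O)OC`, and the cis lactone path ends in `CC[C@:8]1(C)[C:5](=O)[O:6][C@@H:2]1COC(=O)OC`. The two structures differ at C8 alone, where the ethyl and methyl groups trade places.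

The forecaster reasoned that the cis lactone would put the ethyl group on the same face as the carbonate-bearing arm. It reasoned that the trans lactone would put the methyl group next to that arm. The forecaster pictured the groups on C8 and C2 as roughly aligned across the forming bond. The forecaster expected that the arm on C2 would feel whichever group on C8 sat on its face. The forecaster judged that an ethyl group would be the larger neighbour. The forecaster expected that the trans lactone path would have the lower barrier.

What follows is electronic energy at ωB97M-V/def2-TZVP on geometries from B3LYP-D3(BJ)/def2-SVP in the gas phase wherever nothing else is named, with each barrier counted from the separated molecules. The blind forecast that the trans lactone path would have the lower barrier does not hold: the barrier in electronic energy above the separated molecules at ωB97M-V/def2-TZVP//B3LYP-D3(BJ)/def2-SVP in the gas phase on the cis lactone path, 23.3 kcal/mol, and that on the trans lactone path, 23.4 kcal/mol, are about the same.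

How far apart do the two barriers stand? The barrier in electronic energy above the separated molecules at ωB97M-V/def2-TZVP//B3LYP-D3(BJ)/def2-SVP in the gas phase of the trans lactone path and that of the cis lactone path lie 0.1 kcal/mol apart, which counts as about the same.

Does either path stand clear of the other? The cis lactone path and the trans lactone path lie too close to name a winner.

Next come the transition states themselves, where C8 approaches C2 and C5 approaches O6. By bond order is meant the Wiberg bond order in the IAO basis, by charge the IAO charge, at B3LYP-D3(BJ)/def2-SVP.

How far have the two forming bonds come at these saddle points? The transition state is early in both paths.

Each path has its own pair of distances for those bonds. For the new bond between the two carbon atoms, C8-C2 at the transition state of the cis lactone path, 2.17 Å, is shorter than that bond at the transition state of the trans lactone path, 2.22 Å. At the other forming bond, C5-O6 at the transition state of the trans lactone path, 1.94 Å, is shorter than that bond at the transition state of the cis lactone path, 1.99 Å.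

What of the four reacting atoms? The two paths are about the same in the charge on C8, the charge on C5, the charge on C2 and the charge on O6, all at the transition state.

Now the two lactones themselves, at the end of each path. The reaction energy in electronic energy between the separate, relaxed molecules of the two sides at ωB97M-V/def2-TZVP//B3LYP-D3(BJ)/def2-SVP in the gas phase on the cis lactone path, -36.9 kcal/mol, and that on the trans lactone path, -37.8 kcal/mol, are about the same.

One more pair of barriers remains, from the method behind the geometries. The barrier in electronic energy above the separated molecules at B3LYP-D3(BJ)/def2-SVP in the gas phase on the cis lactone path, 19.2 kcal/mol, and that on the trans lactone path, 18.9 kcal/mol, are about the same.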